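The vinyl member: `C=C/[CH:5]=[N+:2](/C)[O-:8].COC(=O)C[C:3]#[CH:7]>>C=C[C@@H:5]1[N:2](C)[O:8][C:3](CC(=O)OC)=[CH:7]1`. The methyl member: `C/[CH:5]=[N+:2](/C)[O-:8].COC(=O)C[C:3]#[CH:7]>>COC(=O)C[C:3]1=[CH:7][C@H:5](C)[N:2](C)[O:8]1`. Taken from left to right as drawn, the one reaction is a 1,3-dipolar cycloaddition of a nitrone to an alkyne and so is the other.

Same in both: one molecule on the left-hand side is a terminal alkyne, with C7 as the end carbon bearing hydrogen and C3 carrying a methylene linked to a methyl ester group. The other molecule on the left-hand side has the same core in both members: C5 is double-bonded to N2, N2 carries a methyl group and a positive formal charge, and O8 on N2 carries a negative one. On the right-hand side of each reaction stands one molecule, a five-membered ring running C5, N2, O8, C3, C7. Two bonds are new there: C5-C7 forms, and O8-C3 forms. No pair of atoms bonded on the left-hand side comes apart, but C5-N2 drops to a single bond, C7-C3 is triple on the left-hand side and double on the right-hand side, and the formal charges on N2 and O8 are gone. The one group that is changed is a vinyl group in the vinyl member and a methyl group in the methyl member. On each side it stands directly on C5, an atom whose bonds change: on the left-hand side at the carbon end of the C5-N2 double bond, on the right-hand side at a ring carbon that now also holds C7.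

What is compared throughout is the electronic reaction energy at B3LYP-D3(BJ)/def2-SVP; both reaction energies are defined alike: the difference between the separate, relaxed molecules of the two sides, with the left-hand side subtracted; structures are not part of the comparison: reactants and products are the gas-phase ones in both media; lower means further towards the negative; at 1.0 kcal/mol or less apart, two reaction energies are too close to call. Taken in the gas phase, the reaction energy is -45.3 kcal/mol in the vinyl member's case and -51.3 kcal/mol in the methyl member's; the methyl member's reaction energy is the lower of the two, by 6.0 kcal/mol. In a conductor-like polarizable continuum model of acetonitrile the reaction energy of the vinyl member is -39.5 kcal/mol and that of the methyl member -45.1 kcal/mol; the methyl member's reaction energy is the lower of the two, by 5.6 kcal/mol. The methyl member's reaction energy less the vinyl member's equals the energy of an exchange on paper, in which the methyl member's reaction runs forwards and the vinyl member's backwards. Between the gas phase and the conductor-like model of acetonitrile the shifts in reaction energy are +5.8 kcal/mol for the vinyl member, +6.2 kcal/mol for the methyl member; the difference between the two changes by 0.4 kcal/mol, from -6.0 kcal/mol to -5.6 kcal/mol. Within the class (301 counted pairs from 307 reactions), signs aside, the median is 5.4 kcal/mol for a reaction energy's shift and 0.4 kcal/mol for a difference's change, and 1.0 kcal/mol bounds the change in eight pairs out of ten; ranking is possible in the gas phase for 193 pairs: in the conductor-like model of acetonitrile the ranking comes out the same in 174, opposite in none, too close to call in 19; that count includes this pair. For a pair of the class that was not counted, estimate the difference in the conductor-like model of acetonitrile by the one in the gas phase; eight times out of ten the two lie within 1.0 kcal/mol; in 174 of the 193 ranked pairs the lower member stays the same; one reaction energy alone shifts by 5.4 kcal/mol in the median, at least double the 0.4 kcal/mol of a difference; the 1.0 kcal/mol reflects how the differences scatter, not how accurate the continuum model is. This pair's own difference changes by 0.4 kcal/mol between the two settings, within the rule's 1.0 kcal/mol; in the gas phase as in the conductor-like model of acetonitrile, the lower reaction energy belongs to the methyl member.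

How often such an estimate holds was counted on some computed cases of the class; for further cases it may hold less often.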